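Let us put the step on the board: `c1c2cc([c:2]([Cl:1])nc2c(C)cc1)Cn1cc(nn1)Cn1c(=O)n(-c2ccccc2)nc1.[n-:9]1cccn1>>n1(c(=O)n(cn1)Cc1cn(nn1)Cc1[c:2](-[n:9]2cccn2)nc2c(cccc2c1)C)-c1ccccc1.[Cl-:1]`. The forecaster reasoned from the structures that the ring nitrogen next to C2 would activate this carbon because it could take up the negative charge as the carbon became tetrahedral. What happens here is an attack by an anion at a halogen-bearing aromatic carbon. In the drawing, C2 bears Cl1 and sits beside the ring nitrogen, and N9 carries the formal negative charge of the pyrazolide. The neighbouring ring carbon bears a methylene group, which links on to a triazole ring and then to the triazolone ring. Between the two sides of the drawing, C2-N9 forms and C2-Cl1 breaks.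

The forecaster judged that the delocalised pyrazolide would be a moderate nucleophile and that chloride would be a good leaving group in the gas phase. It expected a concerted displacement with no more than a very shallow addition intermediate. The forecaster reasoned that the methylene group next to C2 would force the incoming ring to twist and would raise the barrier. It reasoned that in the gas phase the anion would be strongly held to the substrate by ion-dipole contacts and by weak contacts to the polarised carbon-hydrogen groups and the methylene hydrogens. The forecaster concluded that much of this binding would have to be given up as the anion moved to C2, and that the barrier would be larger than a shallow surface might suggest. For the transition state the forecaster pictured a C2-N9 bond that would be long compared with a normal bond. It expected C2-Cl1 to be stretched from its length in the reactant, since a good leaving group should loosen as the nitrogen arrived.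

Now we open the calculation. The source of the geometries and energies is OrbMol v2 (a neural network potential). Energies are gas-phase free energy (298 K, 1 atm, low modes treated after Grimme), measured from the complex of the two partners.

How high is the climb? Here we find a barrier of 13.5 kcal/mol. The blind guess of 15.0 kcal/mol for the barrier proved 1.5 kcal/mol too high. For the whole step we note a reaction energy that comes to -27.0 kcal/mol from the first minimum to the last, with the products still together as one complex. The barrier starts from one conformer and arrangement of the partners, and a lower one is not ruled out.

Let us turn to the two bonds at C2 and to the partners. GFN2-xTB provided the Wiberg bond orders and the charges. On the board we write a C2-N9 bond order of 0.41 in the transition structure and a C2-Cl1 bond order of 0.88. Next to them goes the charge: the pyrazolide has given up electron density at the transition state, and the substrate has taken up electron density at the saddle point.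

Now the lengths, with the new bond on the left of the board. We write C2-N9 at 1.43 Å at the end of the path beside C2-N9 at 1.94 Å at the saddle point. The forecast of 1.90 Å for C2-N9 came out 0.04 Å too short.

The bond to chlorine goes on the right. There we write C2-Cl1 at 1.75 Å at the path's reactant end beside a C2-Cl1 length of 1.80 Å in the transition structure. The forecast of 2.08 Å for C2-Cl1 came out 0.28 Å too long. The potential stands in for ωB97M-V with def2-TZVPD. A fit to DFT on like steps lowered the energy of the saddle point by three tenths of a kcal/mol.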